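`C[C@@H]1[C@@H](CO)[C@H:5]2[CH:4]=[CH:3][C@@H:7]1[N:9]=[N:8]2>>C[C@@H]1[C@@H](CO)[CH:5]=[CH:4][CH:3]=[CH:7]1.[N:9]#[N:8]`

`C[C@@H]1[C@@H](C=O)[C@H:5]2[CH:4]=[CH:3][C@@H:7]1[N:9]=[N:8]2>>C[C@@H]1[C@@H](C=O)[CH:5]=[CH:4][CH:3]=[CH:7]1.[N:9]#[N:8]`

One class holds both reactions shown: taken from left to right as drawn, either one is a retro-Diels-Alder loss of dinitrogen from the bridged adduct of an azine and an alkene or allene.

A single group separates the two structures: the hydroxymethyl member carries a hydroxymethyl group where the formyl member carries a formyl group, on the same ring carbon. On the left-hand side of each reaction stands one bridged bicyclic molecule, whose bridgehead atoms C5 and C7 are linked by three two-atom bridges: C4 and C3 joined by a double bond, N8 and N9 joined by a double bond, and two unlabelled ring carbons. On the right-hand side stand two molecules: a six-membered carbon ring with two double bonds, and dinitrogen. In both reactions alike, the bonds C7-N9 and N8-C5 break, and N9-N8 rises to a triple bond. C5-C4 and C7-C3 each rise to a double bond, and C4-C3 drops to a single bond. The changed group holds no labelled atom. On the left-hand side its ring carbon is bonded to the bridgehead C5, which places the group next to an atom whose bonds change. On the right-hand side that carbon is bonded to C5 as well, now one end of a ring double bond.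

Right-hand side less left-hand side, taken between the separate, relaxed molecules of the two sides: that is either member's reaction energy; what is compared throughout is the reaction energy at B3LYP-D3(BJ)/def2-SVP in the gas phase; which member has the lower, that is the more negative, reaction energy is said only for differences above 1.0 kcal/mol; the same structures, optimised at B3LYP-D3(BJ)/def2-SVP, are used for both kinds of energy, and the harmonic frequencies come from that level; the zero-point-corrected energy of a molecule is its electronic energy together with what its harmonic vibrations hold at absolute zero.

The hydroxymethyl member's reaction energy in electronic energy amounts to -33.4 kcal/mol, the formyl member's to -34.5 kcal/mol; the difference comes to 1.1 kcal/mol, and the lower value belongs to the formyl member.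

The hydroxymethyl member has a reaction energy of -37.5 kcal/mol in the zero-point-corrected energy, the formyl member one of -38.5 kcal/mol; neither is named as the lower, since 1.0 kcal/mol is too close to call.

On paper, the formyl member's reaction forwards and the hydroxymethyl member's backwards add up to an exchange, whose energy is the formyl member's reaction energy less the hydroxymethyl member's.

The step from electronic energy to the zero-point-corrected energy changes the reaction energy of the hydroxymethyl member by -4.1 kcal/mol and that of the formyl member by -4.0 kcal/mol; with its sign, the difference is -1.1 kcal/mol before and -1.0 kcal/mol after the change, 0.1 kcal/mol apart.

In this class, where 416 pairs of 385 reactions are counted, a pair's difference changes by a median of 0.1 kcal/mol, against 4.1 kcal/mol for a reaction energy alone, both as sizes; in eight pairs out of ten the change is 0.2 kcal/mol or less; 191 pairs can be ranked in electronic energy, and in the zero-point-corrected energy the ranking is unchanged in 183, reversed in none and lost, as too close, in 8; the pairs counted for the class include this pair.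

For one more pair from the class, the difference in the zero-point-corrected energy can be put equal to the one in electronic energy, a rule that is off by 0.2 kcal/mol or less eight times out of ten; the ranking is kept in 183 of 191 ranked pairs; for a single reaction energy the median shift is 4.1 kcal/mol: at least twice a difference's 0.1 kcal/mol; the 0.2 kcal/mol reflects how the differences scatter, not how accurate the harmonic treatment is.

Carried over unchanged, this pair's difference would be off by 0.1 kcal/mol, within the 0.2 kcal/mol allowed; the ranking that can be given in electronic energy, with the formyl member lower, is too close to call in the zero-point-corrected energy.

How often such an estimate holds was counted on some computed cases of the class; for further cases it may hold less often.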